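Take the step as drawn, `Fc1cccc([C:8](c2cccc(F)c2)=[O+:6][O-:4])c1.[NH3:9]>>Fc1cccc([C:8](c2cccc(F)c2)([O:6][OH:4])[NH2:9])c1`, and you can name the bonds straight away: C8-N9 forms, O4-H9 forms, and N9-H9 breaks. The step drawn here, read from left to right, is an addition of an N-H bond across a carbonyl oxide. Partner A is `[O-:4][O+:6]=[C:8](c1cccc(F)c1)c1cccc(F)c1`, which bears O4, O6 and C8, and partner B is `[NH3:9]`, which bears H9 and N9.

Now look at the reacting atoms. C8 carries two aryl rings, each with one fluorine, and a double bond to O6. O6 is joined to O4, and the drawing places the formal positive charge on O6 and the formal negative charge on O4. N9 carries three hydrogens, and one of them is H9. In the product, C8-O6 drops to a single bond, and the former H9 sits on O4 at the end of a peroxide chain. So you have a few open questions. Does the hydrogen move in the same event that joins N9 to C8? Which bond has come further at the saddle point? Which partner gives electrons? And what does it cost to bend each partner into shape?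

Start with the geometry. The saddle point, which has a single imaginary frequency of 345i cm-1, shows C8-N9 at 2.00 Å and O4-H9 at 1.68 Å and N9-H9 at 1.07 Å at the transition state. For comparison, the path starts with N9-H9 measuring 1.03 Å at the reactant end of the path. At the other end you find C8-N9 measuring 1.46 Å at the product end of the path, along with O4-H9 measuring 0.98 Å.

How far has each bond come? Here, by bond order is meant the Wiberg bond order in the IAO basis, by charge the IAO charge, at B3LYP-D3(BJ)/def2-SVP. The bond order of O4-H9 at the transition state, 0.16, is smaller than that of C8-N9, 0.41, and at the transition state, O4-H9 is less advanced than C8-N9. At the transition state, N9-H9 is less advanced than C8-N9. What about the hydrogen in transit? Along the path O4-H9 and N9-H9 change together, and the path has a single stage. Where does this point lie between the two ends? The three forming and breaking bonds have made 24% of their change in bond order on average at the transition state, and the saddle point is early.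

Which partner gives electrons? Look at the frontier orbitals: the gap from the HOMO of partner A to the LUMO of partner B at B3LYP-D3(BJ)/def2-SVP, 7.6 eV, is larger than the gap from the HOMO of partner B to the LUMO of partner A at B3LYP-D3(BJ)/def2-SVP, 4.0 eV. Next, follow the atoms. N9 carries -0.72 e on N9 at the reactant end of the path, and then -0.56 e on N9 at the transition state. O4 carries -0.46 e on O4 at the reactant end of the path, and then -0.53 e on O4 at the transition state.

Turning to the energies, here the level is PBE0-D3(BJ)/def2-TZVP//B3LYP-D3(BJ)/def2-SVP in the gas phase, energies are told in electronic energy and a barrier is measured from the separated molecules, save where something else is named. What does the bending cost? In the calculation, the electronic distortion energy of partner A at B3LYP-D3(BJ)/def2-SVP in the gas phase, 16.0 kcal/mol, is larger than that of partner B, 3.0 kcal/mol. Against that stands an electronic interaction energy of -22.8 kcal/mol between the two distorted partners at the transition state at B3LYP-D3(BJ)/def2-SVP in the gas phase.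

How high is the barrier, then? Measured from the complex, you get a 6.7 kcal/mol barrier at PBE0-D3(BJ)/def2-TZVP//B3LYP-D3(BJ)/def2-SVP in the gas phase, in electronic energy, above the complex of the two partners. The other starting point gives a -0.5 kcal/mol barrier at PBE0-D3(BJ)/def2-TZVP//B3LYP-D3(BJ)/def2-SVP in the gas phase, in electronic energy, above the separated molecules. The separated molecules first bind to a complex that lies 7.2 kcal/mol below them; the saddle point lies above that complex and below the separated molecules: hence the minus sign.

Where does the step end? The path closes with a -39.8 kcal/mol reaction energy at PBE0-D3(BJ)/def2-TZVP//B3LYP-D3(BJ)/def2-SVP in the gas phase, in electronic energy, between the separate, relaxed molecules of the two sides.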